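Let us put the step on the board and read it before we touch a single number: `C1(CCc2c(N)nc(N)n[c:9]2[Cl:3])CCN(C([C@H](C)NC(=O)C2CC2)=O)CC1.C[NH:7]C>>C1CN(CCC1CCc1[c:9](nc(nc1N)N)[NH+:7](C)C)C(=O)[C@@H](NC(C1CC1)=O)C.[Cl-:3]`. C9 belongs to the heteroaryl ring and bears Cl3. One neighbour of C9 is a ring nitrogen; the other is a ring carbon that carries the two-carbon chain running to the piperidine ring. The two remaining ring carbons each carry an amino group. N7, in the dimethylamine, holds two methyl groups and one hydrogen. On the right of the arrow, N7 holds those same three groups plus C9 and has a formal positive charge, and Cl3 stands alone as chloride. Two bonds change: C9-N7 forms and C9-Cl3 breaks. The cyclopropyl amide and the stereocentre are drawn identically on both sides. The drawing shows an attack of a neutral amine on a chlorine-bearing heteroaryl carbon.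

How high is the barrier of this step? And when somebody quotes that barrier, which kind of energy and which zero stand behind the figure? We fix our terms: gas-phase electronic energy is meant, counted from the isolated molecules, unless said otherwise. The origin of both geometries and energies is the neural network potential OrbMol v2.

Our opening entry for this saddle point is a 15.3 kcal/mol barrier, in electronic energy, above the separate molecules. What happens when we leave the bare electronic energy? The other kind of energy we have here is free energy, with low modes treated after Grimme. The treatment after Grimme counts each vibration, for its disorder term alone, as something between an oscillator and a free rotor, closer to the rotor the softer the vibration, while every other term stays that of the plain oscillator. The barrier measured from the separate molecules rises by 15.0 kcal/mol once free energy (Grimme's treatment of low modes, 298 K, 1 atm) replaces electronic energy. Our entry for that kind is a 30.3 kcal/mol barrier, in free energy, above the isolated molecules. A single starting conformer lies behind the barrier.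

Now the zero. Two partners offer two places to count from: the molecules apart, or the pair lying together as one minimum. From the complex of the two partners the electronic barrier is 9.4 kcal/mol higher than from the separated molecules. We write down a 24.7 kcal/mol barrier, in electronic energy, above the two partners' complex. Beside it goes a 26.2 kcal/mol barrier, in free energy, above the partners' complex.

Where does the step lead? The step has a -13.8 kcal/mol reaction energy, in electronic energy, from one end of the path to the other, the products staying together as an ion pair (a count that starts at the reactant complex). The potential approximates ωB97M-V in def2-TZVPD. To agree with DFT on like steps, the energy of the saddle point was lowered by three tenths of a kcal/mol.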